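Question: which bonds have to be made and broken between the labelled atoms in `COC[C:3]#[N+:7][CH-:2]/[C:1](C(F)(F)F)=[N:4]/C>>COC[c:3]1[n:4](C)[c:1](C(F)(F)F)[cH:2][n:7]1`, and where does the barrier of this step stand within its class?

The step drawn here, read from left to right, is a ring closure of a C-imidoyl nitrile ylide to an imidazole.

One bond has to be made, C3-N4, and no bond has to be broken outright. The reactant is an open chain that runs from C3 through N7, C2 and C1 to N4. C3 carries the methoxymethyl group and is joined to N7 by a triple bond. N7 bears the formal positive charge, and C2, which carries one hydrogen, bears the formal negative charge. C1 carries the trifluoromethyl group and is double-bonded to N4, which carries the methyl group. The new bond C3-N4 joins the two ends of this chain, so a five-membered ring closes, and the product has no formal charges. With the ring drawn in localised bonds, C1-N4 drops to a single bond, C2-C1 rises to a double bond, and C3-N7 is a double bond.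

Barriers are heights above the reactant at its lowest located minimum; every structure stays as optimised in the gas phase; a solvent model changes the energy alone; the level is B3LYP-D3(BJ)/def2-SVP throughout, and the kind of energy is electronic. For this step the calculation gives a barrier of 2.2 kcal/mol in the gas phase and of 2.7 kcal/mol in a conductor-like polarizable continuum model of acetonitrile; the shift with the change of medium is +0.5 kcal/mol. Across the 64 steps counted in this class, the same change of medium shifts the barrier by +0.9 kcal/mol in the median, and by +0.4 kcal/mol to +1.3 kcal/mol in eight of ten; this step, itself counted, lies within that span. When a further step of the class is taken up, the barrier in the conductor-like model of acetonitrile is estimated as the one in the gas phase plus 0.9 kcal/mol, in most cases within 0.5 kcal/mol, the span's greatest distance from the median; the margin takes up the spread of the shift: how near a continuum model comes to a real solvent is another matter; at 0.5 kcal/mol the margin is over half of the median's 0.9 kcal/mol: the rule says which way the barrier shifts rather than how far. This step's barrier by the rule is 2.2 kcal/mol plus 0.9 kcal/mol, which is 3.1 kcal/mol; in the conductor-like model of acetonitrile the calculation finds 2.7 kcal/mol; the gap, 0.4 kcal/mol, lies inside the margin; had nothing been added, 0.5 kcal/mol would lie between the two.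

How often such an estimate holds was counted on some computed cases of the class; for further cases it may hold less often.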